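I start from the drawings. The amino member is `N[CH2:4][CH:9]=[C:1]=O` and the hydrogen member is `[CH3:4][CH:9]=[C:1]=O`. In each, C1 is double-bonded to the oxygen and to C9, and C9 is joined to C4. H4 sits on C4. The one change sits on C4 as well: an amino group in one member, a hydrogen in the other. That puts the change on an atom that loses a bond.

I write the step down for the amino member: `N[CH2:4][CH:9]=[C:1]=O>>N/[CH:4]=[CH:9]/[CH:1]=O`. H4 has to pass from C4 to C1, across C9. C1-H4 forms and C4-H4 breaks. C4-C9 rises to a double bond and C9-C1 drops to a single bond. I commit to that picture for both members.

The forecaster reasoned that H4 would move toward C1 with hydride-like character. It reasoned that C4 would be left electron-poor at the transition state. The forecaster expected the lone pair of the amino group to donate into the emptying orbital at C4. The forecaster thought the hydrogens on C4 in the hydrogen member would offer nothing comparable. It concluded that the amino member would have the lower barrier. It guessed a definite size for the gap as well.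

Energies now: barriers are counted from the minimum at the reactant end of the path; unless something else is named they are given in electronic energy, in the gas phase, at ωB97M-V/def2-TZVP//B3LYP-D3(BJ)/def2-SVP. The blind forecast that the amino member would have the lower barrier holds: the barrier in electronic energy above the minimum at the reactant end of the path at ωB97M-V/def2-TZVP//B3LYP-D3(BJ)/def2-SVP in the gas phase for the amino member, 49.9 kcal/mol, is lower than that for the hydrogen member, 76.1 kcal/mol. On the size of the gap, the blind forecast of 7.0 kcal/mol for the gap by which the amino member would lie below the other, both barriers taken in electronic energy above the minimum at the reactant end of the path at ωB97M-V/def2-TZVP//B3LYP-D3(BJ)/def2-SVP in the gas phase, came out 19.2 kcal/mol too small. From one member to the other, the barrier in electronic energy above the minimum at the reactant end of the path at ωB97M-V/def2-TZVP//B3LYP-D3(BJ)/def2-SVP in the gas phase of the amino member lies 26.2 kcal/mol below that of the hydrogen member.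

I go to the transition states. The group stands on C4. The bond to ask about is C4-H4, with C1-H4 beside it. For the amino member, C1-H4 at the transition state of the amino member, 1.43 Å, is shorter than C4-H4, 1.57 Å. For the hydrogen member, C1-H4 at the transition state of the hydrogen member, 1.41 Å, is shorter than C4-H4, 1.57 Å.

Now I want to know how far each bond has come. Here, by bond order is meant the Wiberg bond order in the IAO basis, at B3LYP-D3(BJ)/def2-SVP. The two members are about the same in the C1-H4 distance, the C4-H4 distance, the share of its change in bond order that C1-H4 has made and the share of its change in bond order that C4-H4 has made, all at the transition state. The transition state is central in both members.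

Where does each step end? The reaction energy in electronic energy between the minima at the two ends of the path at ωB97M-V/def2-TZVP//B3LYP-D3(BJ)/def2-SVP in the gas phase for the hydrogen member, 1.7 kcal/mol, is higher than that for the amino member, -11.6 kcal/mol.

One last pair of barriers remains for me to set down. The calculation also gives a barrier for the amino member of 43.7 kcal/mol in electronic energy above the minimum at the reactant end of the path at B3LYP-D3(BJ)/def2-SVP in the gas phase. Beside it stands a barrier for the hydrogen member of 73.0 kcal/mol in electronic energy above the minimum at the reactant end of the path at B3LYP-D3(BJ)/def2-SVP in the gas phase.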